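Which bonds have to be made and which broken, label by label, in `Clc1ccc([CH:6]=[N+:1]=[N-:8])cc1.N#CC[C:4]#[CH:3]>>N#CC[C:4]1=[CH:3][N:8]=[N:1][C@@H:6]1c1ccc(Cl)cc1`?

As drawn, from left to right, this step is a 1,3-dipolar cycloaddition of a diazo compound to an alkyne.

Two bonds form: C6-C4, from the diazo carbon to the alkyne carbon that carries the cyanomethyl group, and N8-C3, from the terminal nitrogen of the diazo unit to the alkyne carbon that carries hydrogen. Does any bond break? None does: each atom keeps its old partners, and the change lies in the multiple bonds. C6-N1 drops to a single bond, and C4-C3 drops from the triple bond of the alkyne to a double bond.

What sits at the reacting atoms? You find one hydrogen on C6, along with a phenyl ring whose chlorine stands opposite the point of attachment. N1 carries the formal positive charge of the diazo unit, and N8 carries the formal negative charge. In the alkyne, C3 is the terminal carbon, while C4 bears a methylene whose other neighbour is the cyano carbon.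

Now look at the product. Its formal charges are gone, and a ring of five atoms runs C6, C4, C3, N8, N1. What has become of C6? It is a stereocentre, bonded to hydrogen, the chlorophenyl ring, N1 and C4, and the drawing gives it one configuration.

Every barrier here is an electronic energy at B3LYP-D3(BJ)/def2-SVP; the geometries are those optimised in the gas phase, and a solvent model enters by single-point energies on them; the zero of every barrier is the separated molecules. The barrier of this step is 12.7 kcal/mol in a conductor-like polarizable continuum model of acetonitrile, 12.5 kcal/mol in the SMD (solvation model based on density) continuum model of acetonitrile; the shift with the change of model is -0.2 kcal/mol. Among the steps counted for the class, 520 in all, the same change of model shifts the barrier by -0.8 kcal/mol in the median, and by -1.3 kcal/mol to -0.2 kcal/mol in eight of ten; this step belongs to those counted and lies at the upper edge of that span. If a further step of this class is in question, the estimate of the barrier in the SMD model of acetonitrile is the value in the conductor-like model of acetonitrile less 0.8 kcal/mol; the margin on that is 0.6 kcal/mol, the farthest that the span runs from its median; the margin is as wide as the shift scatters in the class and says nothing of a model's accuracy; the margin of this class is larger than half of its median shift (0.6 kcal/mol against 0.8 kcal/mol): in eight of ten counted steps the barrier shifts the same way, by -1.3 kcal/mol at one end and -0.2 kcal/mol at the other. Taking this step as the case, 12.7 kcal/mol less 0.8 kcal/mol is 11.9 kcal/mol, beside 12.5 kcal/mol computed in the SMD model of acetonitrile; the two lie 0.6 kcal/mol apart, inside the margin; without the 0.8 kcal/mol of the rule the gap is 0.2 kcal/mol, the smaller of the two: here the 0.8 kcal/mol takes the estimate further off.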